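Let us draw the two molecules on the board: the diene `FC(F)(F)/[CH:2]=[CH:4]/[CH:7]=[CH2:5]` and the aldehyde `Fc1cc(F)cc(C[CH:8]=[O:1])c1`. The diene carries its trifluoromethyl group on C2, and its chain runs from C2 through C4 and C7 to the methylene end C5. The aldehyde offers C8 and O1, with a difluorobenzyl group on C8. Both ends of the diene have to reach the carbonyl, so a six-membered ring closes, and there are two ways to pair the ends.

In the meta pairing, `FC(F)(F)/[CH:2]=[CH:4]/[CH:7]=[CH2:5].Fc1cc(F)cc(C[CH:8]=[O:1])c1>>Fc1cc(F)cc(C[C@H:8]2[CH2:5][CH:7]=[CH:4][C@@H:2](C(F)(F)F)[O:1]2)c1`, C5-C8 forms and C2-O1 forms. O1 ends up on the carbon that bears the trifluoromethyl group. In the ortho pairing, `FC(F)(F)/[CH:2]=[CH:4]/[CH:7]=[CH2:5].Fc1cc(F)cc(C[CH:8]=[O:1])c1>>Fc1cc(F)cc(C[C@@H:8]2[C@@H:2](C(F)(F)F)[CH:4]=[CH:7][CH2:5][O:1]2)c1`, C2-C8 forms and C5-O1 forms. Now C8 ends up bonded to that carbon. In both pairings C8-O1, C2-C4 and C5-C7 each drop to a single bond, and C4-C7 rises to a double bond. Each pairing then goes by two names, endo and exo, with the same bonds changing, and that gives four paths from one pair of molecules.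

Let us fix one term first: by bond order is meant the Wiberg bond order in the IAO basis, at B3LYP-D3(BJ)/def2-SVP. What do we want to know? How far have the new bonds come at each transition state? How high is each barrier? What separates the paths, the pairing or the name endo or exo? And how do the products compare?

We begin with the endo meta path, where the reacting atoms form a ring of six atoms. The optimised structure has lengths of 1.99 Å for C5-C8 and 2.06 Å for C2-O1 at the transition state of the endo meta path, along with a synchronicity of 0.81 at the transition state of the endo meta path. How far have those two bonds come? On average the two forming bonds stand at 43% of their change in bond order at the transition state of the endo meta path. We turn now to energies, and what follows is electronic energy at ωB97M-V/def2-TZVP on geometries from B3LYP-D3(BJ)/def2-SVP in the gas phase, with each barrier counted from the separated molecules, wherever nothing else is named. This path has a barrier of 24.7 kcal/mol in electronic energy above the separated molecules at ωB97M-V/def2-TZVP//B3LYP-D3(BJ)/def2-SVP in the gas phase on the endo meta path.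

Now the exo ortho path, with C2-C8 and C5-O1 as its new bonds and again a ring of six reacting atoms. The calculation finds lengths of 2.14 Å for C2-C8 and 1.98 Å for C5-O1 at the transition state of the exo ortho path, along with a synchronicity of 0.96 at the transition state of the exo ortho path. On average the two forming bonds stand at 41% of their change in bond order at the transition state of the exo ortho path. This path comes to a barrier of 23.8 kcal/mol in electronic energy above the separated molecules at ωB97M-V/def2-TZVP//B3LYP-D3(BJ)/def2-SVP in the gas phase on the exo ortho path.

The exo meta path makes the bonds of the endo meta path and gives a different stereoisomer, `Fc1cc(F)cc(C[C@H:8]2[CH2:5][CH:7]=[CH:4][C@H:2](C(F)(F)F)[O:1]2)c1`. Its optimised structure shows lengths of 2.05 Å for C5-C8 and 2.02 Å for C2-O1 at the transition state of the exo meta path, along with a synchronicity of 0.87 at the transition state of the exo meta path. On average the two forming bonds stand at 42% of their change in bond order at the transition state of the exo meta path. This path has a barrier of 25.4 kcal/mol in electronic energy above the separated molecules at ωB97M-V/def2-TZVP//B3LYP-D3(BJ)/def2-SVP in the gas phase on the exo meta path.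

The endo ortho path shares its new bonds with the exo ortho path and gives `Fc1cc(F)cc(C[C@@H:8]2[O:1][CH2:5][CH:7]=[CH:4][C@@H:2]2C(F)(F)F)c1`. In the computed structure we read lengths of 2.08 Å for C2-C8 and 1.99 Å for C5-O1 at the transition state of the endo ortho path, along with a synchronicity of 0.91 at the transition state of the endo ortho path. On average the two forming bonds stand at 43% of their change in bond order at the transition state of the endo ortho path. This path shows a barrier of 22.2 kcal/mol in electronic energy above the separated molecules at ωB97M-V/def2-TZVP//B3LYP-D3(BJ)/def2-SVP in the gas phase on the endo ortho path.

All four barriers are on the board, so where do they stand? The lowest barrier in electronic energy above the separated molecules at ωB97M-V/def2-TZVP//B3LYP-D3(BJ)/def2-SVP in the gas phase in the series is 22.2 kcal/mol, on the endo ortho path. Let us set the two ortho paths side by side. The endo ortho path is favoured over the exo ortho path, of the paths computed: going from the endo ortho path to the exo ortho path raises the barrier in electronic energy above the separated molecules at ωB97M-V/def2-TZVP//B3LYP-D3(BJ)/def2-SVP in the gas phase by 1.6 kcal/mol, from 22.2 kcal/mol to 23.8 kcal/mol. Across the two pairings, with the name endo kept, going from the endo ortho path to the endo meta path raises the barrier in electronic energy above the separated molecules at ωB97M-V/def2-TZVP//B3LYP-D3(BJ)/def2-SVP in the gas phase by 2.5 kcal/mol, from 22.2 kcal/mol to 24.7 kcal/mol. The four paths span a range of 3.2 kcal/mol between the lowest and the highest value of the barrier in electronic energy above the separated molecules at ωB97M-V/def2-TZVP//B3LYP-D3(BJ)/def2-SVP in the gas phase in the series. And the two meta paths? The barrier in electronic energy above the separated molecules at ωB97M-V/def2-TZVP//B3LYP-D3(BJ)/def2-SVP in the gas phase on the endo meta path, 24.7 kcal/mol, and that on the exo meta path, 25.4 kcal/mol, are about the same. What of the exo ortho path beside the endo meta path? The barrier in electronic energy above the separated molecules at ωB97M-V/def2-TZVP//B3LYP-D3(BJ)/def2-SVP in the gas phase on the exo ortho path, 23.8 kcal/mol, and that on the endo meta path, 24.7 kcal/mol, are about the same.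

Where on the way to the products do the four saddle points stand? The transition state is central in all four paths. That leaves the products themselves. In rising order of the reaction energy in electronic energy between the separate, relaxed molecules of the two sides at ωB97M-V/def2-TZVP//B3LYP-D3(BJ)/def2-SVP in the gas phase: the exo ortho path, -29.9 kcal/mol, and the exo meta path, -29.8 kcal/mol, and the endo meta path, -29.5 kcal/mol, about the same; the endo ortho path, -27.4 kcal/mol.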